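Which bonds change in `N[C:7](N)=[CH2:2].C=[C:4](C)[NH2:9]>>C=[C:4](C)[CH2:2][C:7](N)(N)[NH2:9]`, and what do two kinds of calculation make of the barrier of this step?

Begin with the bonds to be made and broken: C4-C2 and N9-C7 form, C4-N9 breaks, and C7-C2 drops to a single bond. The bonds that change in this step: a carbon-carbon bond forms, a carbon-nitrogen bond forms, a carbon-nitrogen bond breaks and a carbon-carbon double bond becomes a single bond; the members of its class, steps that start from two molecules, drawn from a public data set and recomputed here, share this pattern. The class takes in which changing bonds share an atom and leaves out all else in a structure; in size the members go up to 10 non-hydrogen atoms.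

Now the two molecules. The molecule that holds C7 is a two-carbon alkene: C2 is its methylene end, with two hydrogens, and C7 is its other end, with two amino groups and no hydrogen. The other molecule is a three-carbon alkene: C4 is bonded to a methyl group, to a methylene end through the double bond, and to the amino group of N9. N9 carries two hydrogens, and it is the one nitrogen of this molecule. Four atoms take part, C2 and C7 from one molecule, C4 and N9 from the other, and at the saddle point these reacting atoms form a ring of four atoms. In the product, the amino group of N9 stands on C7, which now bears three amino groups, C4 bears C2 in place of N9, and C2, a methylene carbon, links C4 to C7.

Barriers from the separated molecules, in electronic energy, in the gas phase, on geometries optimised at B3LYP-D3(BJ)/def2-SVP. The barrier of this step: 62.2 kcal/mol at M06-2X/def2-TZVP; 59.3 kcal/mol at ωB97M-V/def2-TZVP; the move, -2.9 kcal/mol. The 217 steps of its class computed alike show -0.9 kcal/mol in the median for that change, eight of ten between -2.0 kcal/mol and +0.2 kcal/mol: this step lies under the lower end of that span. A median move of -0.9 kcal/mol is less than the scatter around it: the allowance counts for more than the median; take the barrier at M06-2X/def2-TZVP of a next step computed alike and add the median of its class; the barrier at ωB97M-V/def2-TZVP should lie within 1.1 kcal/mol of that: eight of ten or more of the counted steps lay inside. Left as it stands, this step's 62.2 kcal/mol at M06-2X/def2-TZVP lies 2.9 kcal/mol from its barrier at ωB97M-V/def2-TZVP; adding the median gives 61.3 kcal/mol and leaves 2.0 kcal/mol: outside the allowance. This step is itself among the 217 steps counted.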